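Notes to self on the ring opening of `C#Cc1ccco1` to `C#CCC(=O)C#C`. The forecaster saw the two drawn structures, the list of bonds that change, and the level and medium that were asked for. It saw no geometry, no energy, no bond order. With labels the step is `C#C[c:2]1[o:4][cH:7][cH:9][cH:6]1>>C#C[C:2](=[O:4])[CH2:6][C:9]#[CH:7]`.

Reading the drawing: the reactant is a five-membered ring of O4, C2, C6, C9 and C7, with an ethynyl group on C2. H9 sits on C9. In the product the former H9 sits on C6, so C9-H9 breaks and C6-H9 forms. The ring bond C7-O4 breaks, O4 ends up as the carbonyl oxygen on C2, and C9 and C7 end up joined by a triple bond. Nothing is added and nothing leaves.

The forecaster reasoned that the cost would come from opening the ring, stretching the ring carbon-oxygen bond and moving a hydrogen between neighbouring carbons, all in one go. It thought that the ethynyl group on C2 would help somewhat by conjugating with the developing carbonyl, and it expected the barrier to sit under that of a bare ring. For the geometry, the forecaster pictured a symmetric-looking hydrogen migration, so the breaking bond to H9 should be only partly stretched. The forecaster argued that the ring carbon-oxygen bond would have to be clearly opened at the saddle point to let C9 and C7 approach their triple bond. With the hydrogen about midway and no strong release of energy, the forecaster concluded that the transition state should be central.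

Now the computed saddle point, where the reacting atoms form a ring of six atoms. Start with the hydrogen. The optimised reactant has C9-H9 at 1.09 Å at the reactant end of the path, and at the top of the path the same bond appears as C9-H9 at 1.47 Å at the transition state. The forecast of 1.35 Å for C9-H9 came out 0.12 Å too short, which counts as a hit. On the receiving side, C6-H9 at the transition state, 1.19 Å, is shorter than C9-H9, 1.47 Å.

Next the ring bond. The starting value is C7-O4 at 1.35 Å at the reactant end of the path, and the saddle point has C7-O4 at 1.38 Å at the transition state. For this distance, the forecast of 2.00 Å for C7-O4 came out 0.62 Å too long.

How far has each bond come? A convention is needed here: by bond order is meant the Wiberg bond order in the IAO basis, by charge the IAO charge, at B3LYP-D3(BJ)/def2-SVP. On that scale C9-H9 stands at 73% of its change in bond order at the transition state, and C6-H9 stands at 65% of its change in bond order. For the ring bond, C7-O4 stands at 4% of its change in bond order. The imaginary mode is a single imaginary frequency of 812i cm-1, and C9-H9 makes up 87% of the stretching of the three forming and breaking bonds in the imaginary mode. As for the sequence, along the path C9-H9 changes before C7-O4, and the path runs in two stages through a single transition state, with no minimum between them. On average the three forming and breaking bonds stand at 48% of their change in bond order at the transition state. On where the saddle point sits: the blind forecast that the transition state would be central holds: the transition state is central.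

Last, the energies. Convention again: what follows is electronic energy at ωB97M-V/def2-TZVP on geometries from B3LYP-D3(BJ)/def2-SVP in the gas phase wherever nothing else is named, with each barrier counted from the minimum at the reactant end of the path. The product end lies at a reaction energy in electronic energy between the minima at the two ends of the path at ωB97M-V/def2-TZVP//B3LYP-D3(BJ)/def2-SVP in the gas phase that comes to 36.7 kcal/mol. The climb from the furan comes out as a barrier in electronic energy above the minimum at the reactant end of the path at ωB97M-V/def2-TZVP//B3LYP-D3(BJ)/def2-SVP in the gas phase that comes to 90.0 kcal/mol. The blind forecast of 68.0 kcal/mol for the barrier in electronic energy above the minimum at the reactant end of the path at ωB97M-V/def2-TZVP//B3LYP-D3(BJ)/def2-SVP in the gas phase came out 22.0 kcal/mol too low.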